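Which bonds change in `[CH:6]#[N+:2][S-:3].C[CH:5]=[O:4]>>C[C@@H:5]1[S:3][N:2]=[CH:6][O:4]1`, and what does the calculation give for the barrier of this step?

The molecule `[CH:6]#[N+:2][S-:3]` bears one hydrogen on C6, a formal positive charge on N2 and a formal negative charge on the terminal S3, while `C[CH:5]=[O:4]` bears a methyl group and a hydrogen on its carbonyl carbon C5. The step drawn here, read from left to right, is a 1,3-dipolar cycloaddition of a nitrile sulfide to a carbonyl group. C6 and S3, the two ends of the three-atom chain, each meet one atom of the carbonyl group: C6-O4 forms and S3-C5 forms. O4-C5 drops to a single bond. C6-N2 is drawn triple in the reactant and double in the product. The product `C[C@H:5]1[O:4][CH:6]=[N:2][S:3]1` is a five-membered ring of C5, S3, N2, C6 and O4, with no formal charges. C5 is a stereocentre there, carrying the methyl group, a hydrogen, O4 and S3, and one configuration is drawn.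

As its zero a barrier has the separated molecules; the barriers told here are electronic energies, all at B3LYP-D3(BJ)/def2-SVP; nothing was optimised in a solvent model: the gas-phase geometries are kept, and the energy in such a model is computed on them as they are. For this step a barrier of 3.8 kcal/mol in the gas phase stands beside one of 7.9 kcal/mol in a conductor-like polarizable continuum model of acetonitrile; the shift with the change of medium is +4.1 kcal/mol. In the class as counted, 49 steps, a median shift of +3.8 kcal/mol is found, and a span of +2.1 kcal/mol to +5.4 kcal/mol for eight of ten; this step belongs to those counted and lies within that span. Turning to a further step of this class, add 3.8 kcal/mol to its barrier in the gas phase to estimate the one in the conductor-like model of acetonitrile; the margin that goes with the estimate is 1.7 kcal/mol, the farthest that the span runs from its median; the margin is on the shift alone, not on how true the continuum model is. With this step's own numbers the rule reads 3.8 kcal/mol plus 3.8 kcal/mol, or 7.6 kcal/mol; the barrier computed in the conductor-like model of acetonitrile is 7.9 kcal/mol; the gap, 0.3 kcal/mol, lies inside the margin; with nothing added the gap would be 4.1 kcal/mol.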